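Let us start with what is drawn. In `CC[C:3](C)=[N+:8]=[N-:2]` the carbon C3 bears an ethyl and a methyl group and is joined to N8, which is joined to the terminal N2. In `NC(=O)[CH:1]=[CH2:6]` the carbon C1 bears the primary amide group, and C6 is the unsubstituted methylene end. In the product `CC[C@@:3]1(C)[N:8]=[N:2][C@H:1](C(N)=O)[CH2:6]1` C3-C6 forms and N2-C1 forms, so a ring of five atoms closes. C6-C1 and C3-N8 each drop to a single bond. At the saddle point the reacting atoms form a ring of five atoms, and the amide carbonyl group is s-cis to the reacting C6-C1 double bond.

What would one say from the structures alone? The forecaster reasoned that the two alkyl groups on the diazo carbon should make it a better nucleophile toward the alkene, but it thought that they would also get in the way of the new carbon-carbon bond. The forecaster argued that the amide group should help the alkene to accept electrons. It reasoned that the s-cis arrangement would leave this help entirely available. On the barrier it therefore expected a moderately low value. For the reaction energy the forecaster expected a strongly negative value, since two sigma bonds would replace weaker pi bonding. It thought that the lost conjugation with the amide and the quaternary carbon would take something back.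

Now we need a convention: unless something else is named, an energy here is an electronic energy at ωB97M-V/def2-TZVP on geometries from B3LYP-D3(BJ)/def2-SVP in the gas phase, and a barrier is counted from the separated molecules. For this saddle point we write on the board a 3.9 kcal/mol barrier in electronic energy above the separated molecules at ωB97M-V/def2-TZVP//B3LYP-D3(BJ)/def2-SVP in the gas phase. The blind forecast of 12.0 kcal/mol for the barrier in electronic energy above the separated molecules at ωB97M-V/def2-TZVP//B3LYP-D3(BJ)/def2-SVP in the gas phase was 8.1 kcal/mol too high. On the thermochemistry of the whole step, the blind forecast of -36.0 kcal/mol for the reaction energy in electronic energy between the separate, relaxed molecules of the two sides at ωB97M-V/def2-TZVP//B3LYP-D3(BJ)/def2-SVP in the gas phase was 8.9 kcal/mol too high.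

The same saddle point carries other numbers, and we go through them one kind of energy at a time. With the vibrational ground state included, going from electronic energy to electronic energy with zero-point energy at B3LYP-D3(BJ)/def2-SVP in the gas phase raises the barrier, counted from the separated molecules, by 1.8 kcal/mol. Next, going from electronic energy to enthalpy at B3LYP-D3(BJ)/def2-SVP in the gas phase moves the barrier, counted from the separated molecules, by 0.9 kcal/mol, which counts as about the same. The free energy is another matter, and the calculation yields a 19.3 kcal/mol barrier in free energy (harmonic, 1 atm) above the separated molecules at ωB97M-V/def2-TZVP//B3LYP-D3(BJ)/def2-SVP in the gas phase. Treating the low modes differently, we get a 19.6 kcal/mol barrier in free energy (low modes after Grimme, 1 atm) above the separated molecules at ωB97M-V/def2-TZVP//B3LYP-D3(BJ)/def2-SVP in the gas phase.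

One choice remains. The standard state of a free energy for dissolved species fixes every species at a concentration of one mole per litre, where the gas convention fixes a pressure of one atmosphere. With that concentration as reference we arrive at a 17.4 kcal/mol barrier in free energy (harmonic, 1 M) above the separated molecules at ωB97M-V/def2-TZVP//B3LYP-D3(BJ)/def2-SVP in the gas phase.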